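`C[C@H:9](C1CCC1)[OH:7].C1C[C:8](=[O:5])C1>>C[C:9](C1CCC1)=[O:7].C1C[CH:8]([OH:5])C1`

`C[C@H:9](c1ccoc1)[OH:7].C1C[C:8](=[O:5])C1>>C[C:9](c1ccoc1)=[O:7].C1C[CH:8]([OH:5])C1`

Read from left to right, both reactions drawn here are of one class: each is an uncatalysed transfer of two hydrogens from an alcohol to a carbonyl group.

The single change between the two structures is the group on C9. In the cyclobutyl member that group is a cyclobutyl ring, four saturated carbons joined to C9 through one of them; in the 3-furyl member it is a 3-furyl ring, a five-membered ring of four carbons and one oxygen. The group is bonded directly to C9, an atom at which a bond breaks. The rest of both drawings is identical. Each alcohol is secondary: C9 also bears a methyl group, the hydroxyl oxygen O7 with its hydrogen H7, and the hydrogen H9. The partner in both reactions is cyclobutanone, a four-membered ring whose carbonyl carbon C8 is double-bonded to O5. Two bonds break, H9-C9 and O7-H7, and two form, H9-C8 and H7-O5. C9-O7 rises to a double bond and C8-O5 drops to a single bond. The products are, from the alcohol, a methyl ketone with C9 as its carbonyl carbon, still bearing the cyclobutyl or 3-furyl group, and, from the partner, cyclobutanol, in which C8 carries the former H9 and O5 carries the former H7.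

No lower barrier is named where the two lie within 1.0 kcal/mol; both members' barriers are counted from the separated molecules; the geometries come from B3LYP-D3(BJ)/def2-SVP for both levels; every barrier below is an electronic energy in the gas phase.

For the cyclobutyl member the barrier at B3LYP/def2-SVP is 25.5 kcal/mol, for the 3-furyl member it is 24.5 kcal/mol: the two lie 1.0 kcal/mol apart, too close to call.

The cyclobutyl member's barrier stands at 19.0 kcal/mol and the 3-furyl member's at 17.7 kcal/mol at B3LYP-D3(BJ)/def2-SVP; between the two lies a gap of 1.3 kcal/mol, the 3-furyl member being the lower.

Between B3LYP/def2-SVP and B3LYP-D3(BJ)/def2-SVP the two barriers move by -6.5 kcal/mol (the cyclobutyl member) and -6.8 kcal/mol (the 3-furyl member): the gap (the 3-furyl member's barrier less the cyclobutyl member's) goes from -1.0 kcal/mol to -1.3 kcal/mol and so moves by 0.3 kcal/mol.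

For the 251 pairs counted in this class, which 227 reactions make up, barriers move by 5.2 kcal/mol in the median, gaps by 0.6 kcal/mol, each taken without its sign; in eight of ten pairs the gap moves by 1.2 kcal/mol at most; of the 145 pairs whose gap is called at B3LYP/def2-SVP, the order at B3LYP-D3(BJ)/def2-SVP is the same in 110, the reverse in none and too close to call in 35; this pair is among those counted.

For a further pair of this class, the gap at B3LYP/def2-SVP stands for the gap at B3LYP-D3(BJ)/def2-SVP, give or take 1.2 kcal/mol in eight cases of ten; a single barrier is another matter: its median move, 5.2 kcal/mol, is at least twice the gap's, 0.6 kcal/mol; these numbers leave aside how near either level comes to the truth.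

With 0.3 kcal/mol, the move of this pair's gap lies within the allowance of 1.2 kcal/mol; too close to call at B3LYP/def2-SVP, the pair's order is called at B3LYP-D3(BJ)/def2-SVP: the 3-furyl member has the lower barrier.

How often such an estimate holds was counted on some computed cases of the class; for further cases it may hold less often.

Outside that comparison, on the same geometries, the more reliable ωB97M-V/def2-TZVP gives barriers of 27.6 kcal/mol for the cyclobutyl member and 26.9 kcal/mol for the 3-furyl member.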